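In `COc1cccc([C:2]#[N+:1][O-:6])c1.C[C:7]#[CH:5]>>COc1cccc(-[c:2]2[n:1][o:6][c:7](C)[cH:5]2)c1`, a benzene ring sits on C2, with a methoxy group meta to that carbon; a methyl group sits on C7, and C5 carries a hydrogen.

The step drawn here, read from left to right, is a 1,3-dipolar cycloaddition of a nitrile oxide to an alkyne.

What does each molecule bring to the step? In `COc1cccc([C:2]#[N+:1][O-:6])c1`, C2 is joined by a triple bond to N1, which bears a formal positive charge, and N1 is joined by a single bond to O6, which bears a formal negative charge. In `[CH:5]#[C:7]C`, a triple bond joins C5 to C7.

Which atoms become bonded? C2-C5 forms, and O6-C7 forms. Two bonds form in this step, and none is drawn as breaking.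

What does the product look like? In `COc1cccc(-[c:2]2[cH:5][c:7](C)[o:6][n:1]2)c1`, an isoxazole, C2, N1, O6, C7 and C5 make up a five-membered ring that bears no formal charge. C2-N1 and C5-C7, each drawn triple on the left, are ring bonds on the right.

As its zero a barrier has the separated molecules; no structure was relaxed in a solvent model: each such model acts on the gas-phase geometries as they are; one level serves throughout, B3LYP-D3(BJ)/def2-SVP, and the energies are electronic.

This step's barrier stands at 10.6 kcal/mol in the gas phase and at 11.7 kcal/mol in a conductor-like polarizable continuum model of toluene, and the shift is +1.1 kcal/mol.

In the class as counted, 285 steps, the barrier shifts by a median of +1.1 kcal/mol, in eight of ten steps by +0.6 kcal/mol to +1.6 kcal/mol; this step belongs to those counted and lies within that span.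

Turning to a further step of this class, the barrier in the gas phase plus 1.1 kcal/mol serves as the estimate of the one in the conductor-like model of toluene; the margin on that is 0.5 kcal/mol, the farthest that the span runs from its median; what the margin covers is the shift's spread among the counted steps, not a model's error.

Put to this step, the rule gives 10.6 kcal/mol plus 1.1 kcal/mol, or 11.7 kcal/mol: to the tenth the barrier computed in the conductor-like model of toluene; had nothing been added, 1.1 kcal/mol would lie between the two.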